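`CC[C:9](=[O:6])/[CH:2]=[C:3](/C)[O:8][C:1](=O)OC(C)C>>CC/[C:9]([O:6][C:1](=O)OC(C)C)=[CH:2]/[C:3](C)=[O:8]`

`CC[C:9](=[O:6])/[CH:2]=[C:3](/C)[O:8][C:1](=O)OC>>CC/[C:9]([O:6][C:1](=O)OC)=[CH:2]/[C:3](C)=[O:8]`

The two reactions drawn here belong to one class: read from left to right, each is a 1,5-shift of an acyl group between the two oxygens of an enol ester of a 1,3-dicarbonyl compound.

The single change between the two structures is the alkoxy group on C1: isopropoxy in the isopropoxy member, methoxy in the methoxy member. Each reactant has a ketone carbon, C9, which bears an ethyl group and the doubly bonded oxygen O6 and is joined to C2. C2 carries one hydrogen and is doubly bonded to C3, which bears a methyl group and the oxygen O8. O8 links this enol unit to C1, a carbonyl carbon that also holds the alkoxy group. In both members, the new bond O6-C1 forms and O8-C1 breaks. In the same step, O6-C9 drops to a single bond, C9-C2 rises to a double bond, C2-C3 drops to a single bond and C3-O8 rises to a double bond. The varied group is bonded directly to C1, so it sits on a reacting atom, and the group's own atoms take part in neither the forming bond nor the breaking one. Each product is an enol ester and an isomer of its reactant: C9 is now the enol carbon, bearing the ethyl group and O6, and C3 is a ketone carbon bearing the methyl group and O8. The alkoxy group of each member stays on C1.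

All barriers here are electronic energies in the gas phase; two barriers that lie 1.0 kcal/mol or less apart count as too close to call; the energies at both levels rest on the geometries optimised at B3LYP-D3(BJ)/def2-SVP; for either member a barrier is the height above the reactant at its lowest located minimum. At M06-2X/def2-TZVP one finds a barrier of 22.6 kcal/mol for the isopropoxy member and of 21.5 kcal/mol for the methoxy member, a gap of 1.1 kcal/mol with the methoxy member as the lower. At ωB97M-V/def2-TZVP the calculation gives 20.3 kcal/mol for the isopropoxy member and 19.4 kcal/mol for the methoxy member: 0.9 kcal/mol apart, and so too close to call. Set against M06-2X/def2-TZVP, ωB97M-V/def2-TZVP moves the isopropoxy member's barrier by -2.3 kcal/mol and the methoxy member's by -2.1 kcal/mol; with its sign, as the methoxy member's barrier less the isopropoxy member's, the gap reads -1.1 kcal/mol and then -0.9 kcal/mol: a move of 0.2 kcal/mol. With 311 pairs of 235 reactions of this class counted, a gap moves by 0.2 kcal/mol in the median where a barrier moves by 2.3 kcal/mol (sizes alone), and by 0.4 kcal/mol or less in eight pairs of ten; where the gap is called at M06-2X/def2-TZVP, in 170 pairs, the order holds at ωB97M-V/def2-TZVP in 158, turns in none and is too close to call in 12; this pair is one of those counted. If a further pair of this class is in question, carry the gap over from M06-2X/def2-TZVP to ωB97M-V/def2-TZVP unchanged and allow 0.4 kcal/mol, which covers eight cases of ten; a barrier by itself moves by 2.3 kcal/mol in the median, at least twice as far as a gap (0.2 kcal/mol); these numbers leave aside how near either level comes to the truth. This pair's gap moves by 0.2 kcal/mol, within the allowance of 0.4 kcal/mol; the methoxy member has the lower barrier at M06-2X/def2-TZVP; at ωB97M-V/def2-TZVP the two are too close to call.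

How often such an estimate holds was counted on some computed cases of the class; for further cases it may hold less often.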